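`[F:4][C:1][F:2].COc1ccccc1C(C)(C)[C:6]#[CH:7]`

Which bonds have to be made and which broken among C1, C6 and C7? The reaction as drawn is `[F:4][C:1][F:2].COc1ccccc1C(C)(C)[C:6]#[CH:7]>>COc1ccccc1C(C)(C)[C:6]1=[CH:7][C@:1]1([F:4])[F:2]`.

As drawn, from left to right, this step is an addition of a singlet carbene to an alkyne (a cyclopropene forms).

The drawing settles the bonds. C1-C7 and C1-C6 form. No bond breaks, and C6-C7, triple in the alkyne, is double in the product.

What are the two molecules? One is difluorocarbene, `[F:4][C:1][F:2]`. Its carbon, C1, carries F4 and F2 and nothing else: two bonds in the drawing, and no hydrogen. The other is a terminal alkyne, `[CH:7]#[C:6]C(C)(C)c1ccccc1OC`, with C6 and C7 as the two carbons of its triple bond.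

What sits at those two carbons? C7 is the end of the chain and carries the one alkyne hydrogen. C6 has no hydrogen and carries a quaternary carbon. That quaternary carbon bears two methyl groups and a benzene ring, and it stands between C6 and the ring. A methoxy group sits on the ring carbon next to the one joined to the quaternary carbon.

What is new in the product? It holds a three-membered ring of C1, C6 and C7. C1 now has four bonds, to F4, F2, C6 and C7, while C6 bears the quaternary carbon and C7 its hydrogen.

In this class two molecules meet at the saddle point; its barriers here are measured from the separated molecules, at B3LYP-D3(BJ)/def2-SVP, gas phase, on that level's own geometries and harmonic frequencies. Zero-point energy is what a molecule's vibrations keep at absolute zero; a barrier takes in its change from starting point to saddle point. The electronic barrier of this step, 4.0 kcal/mol, becomes 4.6 kcal/mol with zero-point energy: the correction amounts to +0.6 kcal/mol. 94 steps of the class are counted: their median correction is +0.8 kcal/mol, and four of five run from +0.6 kcal/mol to +0.9 kcal/mol; this step's correction lies at the lower end of that range. An estimate for a further step of the class: its electronic barrier and 0.8 kcal/mol on top, give or take 0.2 kcal/mol; at least four counted steps in five bear that out. Here: 4.0 kcal/mol plus 0.8 kcal/mol makes 4.8 kcal/mol, against 4.6 kcal/mol computed: 0.2 kcal/mol apart, inside the margin.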